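The bonds to make and break can be read off `O=[S@:7](c1ccccn1)[O:2][CH2:6][C:5]#[CH:4]>>O=[S@@:7](c1ccccn1)([CH:4]=[C:5]=[CH2:6])=[O:2]`: C4-S7 forms and C6-O2 breaks.

As drawn, from left to right, this step is a [2,3] rearrangement of a propargyl sulfinate to an allenyl sulfone.

What is the molecule on the left? It is a sulfinate ester. S7 carries a doubly bonded oxygen, a pyridine ring bound through the carbon next to the ring nitrogen, and O2. O2 links S7 to the methylene carbon C6, and C6 is bonded to the alkyne carbon C5. The triple bond runs from C5 to the terminal carbon C4, which bears one hydrogen.

What stands on the right? It is an allene joined to a sulfone. S7 holds two doubly bonded oxygens, O2 among them, along with the pyridine ring and C4. The chain runs C4, C5, C6, with a double bond on each side of C5. C4 bears one hydrogen, and C6 is a methylene end with two hydrogens.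

What do the remaining bonds look like as drawn? C5-C6 rises to a double bond. O2-S7 rises to a double bond. C4-C5 is triple on the left and double on the right.

Reaction energies are differences between the reactant and the product, each at its lowest located minimum; the two levels differ in how the energy is computed, not in the structures: the geometries are those of B3LYP-D3(BJ)/def2-SVP; all energies are electronic energies in the gas phase. For this step the calculation gives a reaction energy of 1.8 kcal/mol at B3LYP-D3(BJ)/def2-SVP and of -13.3 kcal/mol at B3LYP-D3(BJ)/def2-TZVP; the shift is -15.1 kcal/mol; so the reaction energy changes sign with the level. For this class (78 counted steps), the same change of level shifts the reaction energy by -14.3 kcal/mol in the median, by -15.3 kcal/mol to -13.1 kcal/mol in eight of ten; this step is among those counted and lies inside that span. Given a further step of the class, its reaction energy at B3LYP-D3(BJ)/def2-SVP less 14.3 kcal/mol stands for the one at B3LYP-D3(BJ)/def2-TZVP, with a margin of 1.2 kcal/mol, as far as that span reaches from the median; the margin tells how well the one level can stand in for the other in this class, not how accurate either is. This step by the rule: 1.8 kcal/mol less 14.3 kcal/mol comes to -12.5 kcal/mol, against -13.3 kcal/mol at B3LYP-D3(BJ)/def2-TZVP, a gap of 0.8 kcal/mol, inside the margin.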